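On seeing these two molecules, the forecaster thought at once of how they would pair up. The step as drawn is `CCC[c:1]1[n:5][n:2][cH:10][n:3][n:9]1.CO[C:7]#[CH:8]>>CCC[C@:1]12[N:5]=[N:2][C@H:10]([N:3]=[N:9]1)[CH:8]=[C:7]2OC`. As drawn, from left to right, this step is a Diels-Alder reaction of an azine with an alkyne. Partner A is `CCC[c:1]1[n:5][n:2][cH:10][n:3][n:9]1`, which bears C1, N2, N3, N5, N9 and C10, and partner B is `[CH:8]#[C:7]OC`, which bears C7 and C8.

What can be read off the drawing before anything else? Partner A is a six-membered ring of four nitrogens and two carbons. C1 bears a propyl group and C10 a hydrogen, and the two carbons stand opposite each other, each between two nitrogens. Partner B has a triple bond between C7 and C8, with a methoxy group on C7 and a hydrogen on C8. Two bonds form, C1-C7 and C10-C8, so the alkyne unit bridges the ring. The product draws C7-C8 as a double bond, and N5-N2 and N9-N3 as double bonds as well.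

The forecaster reasoned that the methoxy group would push electron density through the triple bond onto C8. To the forecaster, C10 would be the more electrophilic ring carbon. The propyl group should shield C1 and enrich it slightly. C8 and C10 should then be the natural match, with C10-C8 the shorter forming bond at the transition state and C1-C7 clearly longer. The forecaster judged both partners to be highly reactive and expected a large release of energy. That should place the transition state early. Counted from the complex of the partners, the barrier should stay below that of a typical alkyne partner.

What has to be known next is where the atoms stand at the saddle point, and the bond between the two hydrogen-bearing carbons comes up for inspection. The path carries this bond to C10-C8 measuring 1.49 Å at the product end of the path; its saddle point has C10-C8 measuring 2.14 Å at the transition state. The forecast of 2.10 Å for C10-C8 is 0.04 Å shorter than the calculated value and counts as a hit. The bond at the propyl-bearing carbon needs the same check. The path brings it to C1-C7 measuring 1.50 Å at the product end of the path, and the saddle point has C1-C7 measuring 2.29 Å at the transition state. The forecast of 2.55 Å for C1-C7 is 0.26 Å longer than the calculated value.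

A length is one measure, but how much bond is present at that length? That question needs a scale, and here charges are IAO charges and bond orders are Wiberg bond orders in the IAO basis, at B3LYP-D3(BJ)/def2-SVP. The optimised structure has C1-C7 with a bond order of 0.26 at the transition state and C10-C8 with a bond order of 0.33. What has happened meanwhile inside the ring? Around C1 the calculation shows C1-N9 with a bond order of 1.25 and C1-N5 with a bond order of 1.25. Around C10 stand N3-C10 with a bond order of 1.25 and N2-C10 with a bond order of 1.26. The two nitrogen pairs come with N9-N3 with a bond order of 1.58 and N5-N2 with a bond order of 1.58. In partner B the triple bond stands at C7-C8 with a bond order of 2.37.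

How far along the way does that put the new bonds? C1-C7 has covered 26% of the way to its product bond order, and C10-C8 has covered 32% of the way to its product bond order. The two forming bonds have made 29% of their change in bond order on average. Along the path the bonds change in one stage. The blind forecast that the transition state would be early holds: the saddle point is early.

Energies come next, and a number of that kind means little until its convention is stated: unless something else is named, barriers are counted from the complex of the two partners and given in electronic energy, in the gas phase, at ωB97M-V/def2-TZVP//B3LYP-D3(BJ)/def2-SVP. Which pair of frontier orbitals stands closer? Partner A offers the HOMO of partner A at -6.5 eV at B3LYP-D3(BJ)/def2-SVP and the LUMO of partner A at -3.0 eV at B3LYP-D3(BJ)/def2-SVP. Partner B offers the HOMO of partner B at -6.6 eV at B3LYP-D3(BJ)/def2-SVP and the LUMO of partner B at 1.3 eV at B3LYP-D3(BJ)/def2-SVP. The gap from the HOMO of partner A to the LUMO of partner B at B3LYP-D3(BJ)/def2-SVP, 7.8 eV, is larger than the gap from the HOMO of partner B to the LUMO of partner A at B3LYP-D3(BJ)/def2-SVP, 3.7 eV.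

What does it cost to bring the partners into shape? The bill opens with 16.5 kcal/mol of electronic energy to distort partner A into its transition-state shape at B3LYP-D3(BJ)/def2-SVP in the gas phase. Next comes 11.6 kcal/mol of electronic energy to distort partner B into its transition-state shape at B3LYP-D3(BJ)/def2-SVP in the gas phase. Against these two items stands an electronic interaction energy of -15.1 kcal/mol between the two distorted partners at the transition state at B3LYP-D3(BJ)/def2-SVP in the gas phase. The 16.5 kcal/mol of electronic energy to distort partner A, the 11.6 kcal/mol of electronic energy to distort partner B and the electronic interaction energy of -15.1 kcal/mol between them add up to the barrier of 13.0 kcal/mol in electronic energy above the separated molecules at B3LYP-D3(BJ)/def2-SVP in the gas phase.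

What does the whole step give back? Between its two ends the calculation arrives at a reaction energy that comes to -42.6 kcal/mol in electronic energy between the minima at the two ends of the path at ωB97M-V/def2-TZVP//B3LYP-D3(BJ)/def2-SVP in the gas phase.

One question stays open: how high is the climb from the complex itself? The step faces a barrier that comes to 23.2 kcal/mol in electronic energy above the complex of the two partners at ωB97M-V/def2-TZVP//B3LYP-D3(BJ)/def2-SVP in the gas phase. The blind forecast of 15.0 kcal/mol for the barrier in electronic energy above the complex of the two partners at ωB97M-V/def2-TZVP//B3LYP-D3(BJ)/def2-SVP in the gas phase lies 8.2 kcal/mol under the calculated value.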